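Bonds to make and break in `CC(C)/[N:6]=[C:9](\C)[CH-:7][N+:3]#[C:4]C>>CC(C)[n:6]1[c:4](C)[n:3][cH:7][c:9]1C`: C4-N6 forms, and every other change is a change of bond order. The step drawn here, read from left to right, is a ring closure of a C-imidoyl nitrile ylide to an imidazole. The backbone of the reactant runs N6, C9, C7, N3, C4, with formal charges on two of these atoms: minus on C7, plus on N3. N6 carries the isopropyl group and is double-bonded to C9. C9 carries a methyl group and a single bond to C7. C7 carries one hydrogen and a single bond to N3. N3 is triple-bonded to C4, and C4 carries the second methyl group. N6 and C4, the two ends of that backbone, are the atoms that join, and the product is a five-membered ring. In a Kekulé drawing of the product, C7-C9 rises to a double bond, C9-N6 drops to a single bond, and C4-N3 goes from triple to double. In the product N6 has three bonds to carbon, and the formal charges are gone. The barriers told here are electronic energies, all at B3LYP-D3(BJ)/def2-SVP; a solvent model enters by single points alone, on the geometries optimised in the gas phase; as its zero a barrier has the reactant at its lowest located minimum. For this step a barrier of 1.4 kcal/mol in the gas phase stands beside one of 2.5 kcal/mol in a conductor-like polarizable continuum model of acetonitrile: a change of +1.1 kcal/mol. Among the steps counted for the class, 64 in all, the shifts centre on a median of +0.9 kcal/mol, with eight of ten inside +0.4 kcal/mol to +1.3 kcal/mol; this step, itself counted, lies within that span. With a further step of the class in view, the barrier in the gas phase plus 0.9 kcal/mol serves as the estimate of the one in the conductor-like model of acetonitrile; the margin that goes with the estimate is 0.5 kcal/mol, the farthest that the span runs from its median; the margin is as wide as the shift scatters in the class and says nothing of a model's accuracy; at 0.5 kcal/mol the margin is over half of the median's 0.9 kcal/mol: the rule says which way the barrier shifts rather than how far. With this step's own numbers the rule reads 1.4 kcal/mol plus 0.9 kcal/mol, or 2.3 kcal/mol; in the conductor-like model of acetonitrile the calculation finds 2.5 kcal/mol, a distance of 0.2 kcal/mol, inside the margin; had nothing been added, 1.1 kcal/mol would lie between the two.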